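`FC(F)(F)Oc1c[n:3][c:5]([N:7]=[N+:6]=[N-:2])cn1>>FC(F)(F)Oc1c[n:3]2[n:2][n:6][n:7][c:5]2cn1`

`FC(F)(F)c1c[n:3][c:5]([N:7]=[N+:6]=[N-:2])cn1>>FC(F)(F)c1c[n:3]2[n:2][n:6][n:7][c:5]2cn1`

As drawn, from left to right, either reaction is an azide-tetrazole ring closure.

The trifluoromethoxy member and the trifluoromethyl member share a pyrazine ring, with its two ring nitrogens para to each other, and an azide chain on C5, a ring carbon bonded directly to the ring nitrogen N3. The chain runs from C5 through N7 and N6 to the terminal N2; as drawn, N6 carries the positive formal charge and N2 the negative one. One bond forms, N3-N2, and none breaks as drawn. A five-membered ring closes, made up of N3, N2, N6, N7 and C5, and C5-N7 and N6-N2 are bonds of that ring in the product. The one group that differs stands on another ring carbon: a trifluoromethoxy group, attached through oxygen, in the trifluoromethoxy member, and a trifluoromethyl group, attached through carbon, in the trifluoromethyl member. That ring carbon lies para to C5 and is separated from N3 by one ring carbon bearing hydrogen. The group therefore stands further off, on no reacting atom and next to none. Each product is a bicycle: a tetrazole ring of four nitrogens and one carbon, fused to the pyrazine ring at N3 and C5, with the member's group still in place.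

The numbers compared are barriers at B3LYP-D3(BJ)/def2-SVP in the gas phase; the geometries come from B3LYP-D3(BJ)/def2-SVP for both kinds of energy, the harmonic frequencies from the same level; at 1.0 kcal/mol or less a gap counts as too close to call; the zero of both barriers is the reactant at its lowest located minimum; 298.15 K and 1 atm, ideal gas, are the conditions of the free energies.

In electronic energy one finds a barrier of 23.8 kcal/mol for the trifluoromethoxy member and of 22.1 kcal/mol for the trifluoromethyl member: the trifluoromethyl member has the lower one, by 1.7 kcal/mol.

In free energy the calculation gives 24.0 kcal/mol for the trifluoromethoxy member and 22.5 kcal/mol for the trifluoromethyl member: the two lie 1.5 kcal/mol apart, and the trifluoromethyl member has the lower barrier.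

The trifluoromethoxy member's barrier moves by +0.2 kcal/mol from electronic energy to free energy, the trifluoromethyl member's by +0.4 kcal/mol: the gap (the trifluoromethyl member's barrier less the trifluoromethoxy member's) goes from -1.7 kcal/mol to -1.5 kcal/mol and so moves by 0.2 kcal/mol.

Taking the counted pairs of the class together, 424 pairs of 368 reactions, a single barrier moves by a median of 0.3 kcal/mol, the gap of a pair by a median of 0.1 kcal/mol, signs left aside; eight of ten gaps keep within 0.3 kcal/mol; where the gap is called in electronic energy, in 82 pairs, the order holds in free energy in 79, turns in none and is too close to call in 3; this pair is one of those counted.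

For a further pair of this class, the gap in electronic energy stands for the gap in free energy, give or take 0.3 kcal/mol in eight cases of ten; a barrier by itself moves by 0.3 kcal/mol in the median, at least twice as far as a gap (0.1 kcal/mol); the 0.3 kcal/mol comes from the spread of the gaps' moves and holds nothing of the error of the harmonic treatment.

With 0.2 kcal/mol, the move of this pair's gap lies within the 0.3 kcal/mol that eight of ten keep; the order of the two holds, with the trifluoromethyl member the lower in electronic energy as in free energy.

How often such an estimate holds was counted on some computed cases of the class; for further cases it may hold less often.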